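`C[Si](C)(C)C[C:1]1=[CH:8][C@H:4](C)[O:6]1>>C[Si](C)(C)C[C:1](/[CH:8]=[CH:4]/C)=[O:6]`

`CC[C:1]1=[CH:8][C@H:4](C)[O:6]1>>CC[C:1](/[CH:8]=[CH:4]/C)=[O:6]`

Each of the two reactions drawn here, read from left to right, is a four-electron ring opening of a 2H-oxete.

In the (trimethylsilyl)methyl member and the ethyl member alike, the reactant is a four-membered ring of one oxygen and three carbons, with one carbon-carbon double bond in the ring. Around the ring, O6 is bonded to C1, C1 to C8 by the double bond, C8 to C4, and C4 back to O6. C4 is a stereocentre bearing a methyl group and a hydrogen, and C8 bears a hydrogen. The bond changes are the same in both reactions: O6-C4 breaks and the ring opens. O6-C1 rises to a double bond, C8-C4 rises to a double bond, and C1-C8 drops to a single bond. The one group that differs stands on C1, an end of both O6-C1 and C1-C8 and the neighbour of O6, which is an end of the bond that breaks. A methylene carbon joins this group to C1 in both members; it bears a trimethylsilyl group in the (trimethylsilyl)methyl member and a methyl group in the ethyl member. Each product is an open-chain enone, with O6 as the ketone oxygen on C1 and a trans C8-C4 double bond whose C4 end carries the methyl group.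

All barriers here come from one level, B3LYP-D3(BJ)/def2-SVP, in the gas phase; both kinds of energy rest on the geometries computed at B3LYP-D3(BJ)/def2-SVP, and the harmonic frequencies are computed there too; two barriers that lie 1.0 kcal/mol or less apart count as too close to call; the two barriers have the same kind of zero: the reactant at its lowest located minimum; for the free energies every molecule counts as an ideal gas at 1 atm and 298.15 K. The barriers in electronic energy are 22.3 kcal/mol for the (trimethylsilyl)methyl member and 23.6 kcal/mol for the ethyl member, a gap of 1.3 kcal/mol with the (trimethylsilyl)methyl member as the lower. In free energy the barrier is 20.1 kcal/mol for the (trimethylsilyl)methyl member and 20.9 kcal/mol for the ethyl member; the gap, 0.8 kcal/mol, is too close to call. The barriers move by -2.2 kcal/mol for the (trimethylsilyl)methyl member and by -2.7 kcal/mol for the ethyl member between electronic energy and free energy; with its sign, as the ethyl member's barrier less the (trimethylsilyl)methyl member's, the gap reads +1.3 kcal/mol and then +0.8 kcal/mol: a move of 0.5 kcal/mol. Across 368 counted pairs of 264 reactions in this class, 1.9 kcal/mol is the median size of a barrier's move and 0.4 kcal/mol that of a gap's; eight of ten gaps move by 1.0 kcal/mol or less; counted over the 296 pairs whose gap is called in electronic energy: the same order in free energy in 282, the other order in none, too close to call in 14; this pair is one of those counted. When a further pair of the class is taken up, the estimate of the gap in free energy is the gap in electronic energy, to within 1.0 kcal/mol in eight cases of ten; against a gap's 0.4 kcal/mol, a barrier's own median move is 1.9 kcal/mol: twice as much or more; the 1.0 kcal/mol comes from the spread of the gaps' moves and says nothing of the error of the harmonic treatment. This pair's gap moves by 0.5 kcal/mol, within the allowance of 1.0 kcal/mol; the order of the two is called in electronic energy and too close to call in free energy.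

How often such an estimate holds was counted on some computed cases of the class; for further cases it may hold less often.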